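Which alkyne carbon ends up beside the vinyl group when a vinyl-bearing ylide takes up a terminal alkyne?

The two partners are `C=C/[CH:7]=[N+:8](/C)[CH2-:6]` and `COC[C:9]#[CH:1]`. In the ylide, C7 carries the vinyl group and is double-bonded to the positively charged N8; N8 also holds a methyl group and the negatively charged methylene end C6. In the alkyne, C9 carries the methoxymethyl group and is triple-bonded to C1, which carries only a hydrogen. Both C6 and C7 have to find a partner on the alkyne, and there are two ways to pair them up.

One way is `C=C/[CH:7]=[N+:8](/C)[CH2-:6].COC[C:9]#[CH:1]>>C=C[C@@H:7]1[N:8](C)[CH2:6][CH:1]=[C:9]1COC`. Here C7-C9 and C6-C1 form: the substituted carbon C7 bonds to the substituted carbon C9. The product is `C=C[C@H]1C(COC)=CCN1C`, with the methoxymethyl group on the ring carbon next to the one that bears the vinyl group. This is the substituted carbon at substituted carbon path.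

The other way is `C=C/[CH:7]=[N+:8](/C)[CH2-:6].COC[C:9]#[CH:1]>>C=C[C@@H:7]1[N:8](C)[CH2:6][C:9](COC)=[CH:1]1`. Here C7-C1 and C6-C9 form: the substituted carbon C7 bonds to the unsubstituted carbon C1. The product is `C=C[C@H:7]1[CH:1]=[C:9](COC)[CH2:6][N:8]1C`, with the methoxymethyl group on the ring carbon next to the methylene C6. This is the substituted carbon at unsubstituted carbon path.

On either path a ring of five atoms closes, made of N8, C6, C7, C9 and C1. C7-N8 drops to a single bond, and C9-C1 goes from triple to double.

Three things are open. How far have the new bonds come at each transition state? How high is each barrier? And what, if anything, tells the two transition states apart?

Two readings tell how far a new bond has come, its length and its bond order, and bond orders are Wiberg bond orders in the IAO basis, at B3LYP-D3(BJ)/def2-SVP. Take the substituted carbon at substituted carbon path. Its transition state has C7-C9 at 2.65 Å and C6-C1 at 2.34 Å at the transition state of the substituted carbon at substituted carbon path. In the same structure, C7-C9 has made 14% of its change in bond order, and C6-C1 has made 24% of its change in bond order.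

The substituted carbon at unsubstituted carbon path comes next. Here the transition state has C7-C1 at 2.49 Å and C6-C9 at 2.39 Å at the transition state of the substituted carbon at unsubstituted carbon path. In that structure, C7-C1 has made 19% of its change in bond order, and C6-C9 has made 22% of its change in bond order.

Now the energies. For these, unless the sentence names something else, read every energy as electronic energy at ωB97M-V/def2-TZVP on geometries from B3LYP-D3(BJ)/def2-SVP in the gas phase and every barrier as measured from the separated molecules. Set side by side, the barrier in electronic energy above the separated molecules at ωB97M-V/def2-TZVP//B3LYP-D3(BJ)/def2-SVP in the gas phase on the substituted carbon at substituted carbon path, -1.0 kcal/mol, and that on the substituted carbon at unsubstituted carbon path, -0.2 kcal/mol, are about the same. As a gap, the barrier in electronic energy above the separated molecules at ωB97M-V/def2-TZVP//B3LYP-D3(BJ)/def2-SVP in the gas phase of the substituted carbon at unsubstituted carbon path and that of the substituted carbon at substituted carbon path lie 0.8 kcal/mol apart, which counts as about the same. On the choice between the two alkyne carbons, the substituted carbon at substituted carbon path and the substituted carbon at unsubstituted carbon path lie too close to name a winner.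

Next, the shape of the two transition states. How do the two forming bonds compare within each one? C6-C1 at the transition state of the substituted carbon at substituted carbon path, 2.34 Å, is shorter than C7-C9, 2.65 Å. On the other path, C6-C9 at the transition state of the substituted carbon at unsubstituted carbon path, 2.39 Å, is shorter than C7-C1, 2.49 Å. Bond order gives the second reading of that path: at the transition state of the substituted carbon at unsubstituted carbon path, C6-C9 and C7-C1 are about equally far along. How far along the whole path do the two structures sit? The transition state is early in both paths. And the products, the two rings? The reaction energy in electronic energy between the separate, relaxed molecules of the two sides at ωB97M-V/def2-TZVP//B3LYP-D3(BJ)/def2-SVP in the gas phase on the substituted carbon at substituted carbon path, -83.5 kcal/mol, and that on the substituted carbon at unsubstituted carbon path, -83.3 kcal/mol, are about the same. The geometries come with barriers of their own: the barrier in electronic energy above the separated molecules at B3LYP-D3(BJ)/def2-SVP in the gas phase on the substituted carbon at substituted carbon path, -3.3 kcal/mol, is lower than that on the substituted carbon at unsubstituted carbon path, -1.9 kcal/mol.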